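`Fc1cc(F)cc(-[n:3]2[n:4][cH:7][n:9][n:2]2)c1`

N3 of the five-membered ring carries a phenyl ring bearing two fluorine atoms. Next to it stand N4 and N2, which carry no substituent. C7 carries one hydrogen, and N9 carries no substituent. The ring thus holds four nitrogen atoms and one carbon atom.

Which bonds change? The step as drawn is `Fc1cc(F)cc(-[n:3]2[n:4][cH:7][n:9][n:2]2)c1>>Fc1cc(F)cc([N-:3][N+:4]#[CH:7])c1.[N:9]#[N:2]`. As drawn, from left to right, this step is a loss of dinitrogen from a 2-substituted tetrazole to a nitrile imine. C7-N9 and N3-N2 break, and N2 and N9 leave as dinitrogen. N3, N4 and C7 stay with the phenyl ring as the nitrile imine.

What should this step cost? The forecaster reasoned that giving up an aromatic ring for a high-energy nitrile imine would make the step clearly uphill. It thought that the strong triple bond of dinitrogen would buy back much of that price. It expected the aryl group on N3 to lower the reaction energy somewhat. The two fluorine atoms should further stabilise the negative charge on that nitrogen.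

What of the barrier on the way there? The forecaster pictured a late, product-like transition state. That transition state should pay for much of the lost ring before the triple bond is complete. It expected the aryl group on N3 to help the barrier a little.

How high is the barrier, then? The level is ωB97M-V/def2-TZVP//B3LYP-D3(BJ)/def2-SVP in the gas phase, the energies are given in electronic energy and a barrier is counted from the reactant at its lowest located minimum, unless something else is named. The calculation finds a barrier of 46.6 kcal/mol above the reactant at its lowest located minimum, in electronic energy at ωB97M-V/def2-TZVP//B3LYP-D3(BJ)/def2-SVP in the gas phase. The blind forecast of 42.0 kcal/mol for the barrier in electronic energy above the reactant at its lowest located minimum at ωB97M-V/def2-TZVP//B3LYP-D3(BJ)/def2-SVP in the gas phase proved 4.6 kcal/mol too low.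

What happens to that figure when the vibrations enter? With zero-point energy included, the saddle point stands at a barrier of 42.4 kcal/mol above the reactant at its lowest located minimum, in electronic energy with zero-point energy at ωB97M-V/def2-TZVP//B3LYP-D3(BJ)/def2-SVP in the gas phase. Enthalpy brings a barrier of 43.2 kcal/mol above the reactant at its lowest located minimum, in enthalpy at ωB97M-V/def2-TZVP//B3LYP-D3(BJ)/def2-SVP in the gas phase. Free energy brings a barrier of 41.4 kcal/mol above the reactant at its lowest located minimum, in free energy (harmonic, 1 atm) at ωB97M-V/def2-TZVP//B3LYP-D3(BJ)/def2-SVP in the gas phase.

The treatment of low modes after Grimme gives each vibration an entropy between that of a harmonic oscillator and that of a free rotor, closer to the rotor the softer the vibration, while zero-point energy and enthalpy stay harmonic. This treatment yields a barrier of 41.7 kcal/mol above the reactant at its lowest located minimum, in free energy (low modes after Grimme, 1 atm) at ωB97M-V/def2-TZVP//B3LYP-D3(BJ)/def2-SVP in the gas phase.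

Does the standard state matter? The harmonic treatment comes to a barrier of 41.4 kcal/mol above the reactant at its lowest located minimum, in free energy (harmonic, 1 M) at ωB97M-V/def2-TZVP//B3LYP-D3(BJ)/def2-SVP in the gas phase. The low-mode treatment comes to a barrier of 41.7 kcal/mol above the reactant at its lowest located minimum, in free energy (low modes after Grimme, 1 M) at ωB97M-V/def2-TZVP//B3LYP-D3(BJ)/def2-SVP in the gas phase.

What do other levels make of the same structures? In the calculation, one set of structures, the saddle point and the minima on both sides as optimised at B3LYP-D3(BJ)/def2-SVP, gives a barrier in electronic energy above the reactant at its lowest located minimum in the gas phase of 39.2 kcal/mol at B3LYP-D3(BJ)/def2-SVP, 35.7 kcal/mol at B3LYP-D3(BJ)/def2-TZVP, 47.9 kcal/mol at PBE0-D3(BJ)/def2-SVP, 46.7 kcal/mol at ωB97X-D/def2-TZVP and 46.6 kcal/mol at ωB97M-V/def2-TZVP. Each can be set against the level of the geometry. From B3LYP-D3(BJ)/def2-SVP to B3LYP-D3(BJ)/def2-TZVP//B3LYP-D3(BJ)/def2-SVP the barrier, counted from the reactant at its lowest located minimum, falls by 3.5 kcal/mol; both barriers are in electronic energy in the gas phase. From B3LYP-D3(BJ)/def2-SVP to PBE0-D3(BJ)/def2-SVP//B3LYP-D3(BJ)/def2-SVP the barrier, counted from the reactant at its lowest located minimum, rises by 8.7 kcal/mol; both barriers are in electronic energy in the gas phase. From B3LYP-D3(BJ)/def2-SVP to ωB97X-D/def2-TZVP//B3LYP-D3(BJ)/def2-SVP the barrier, counted from the reactant at its lowest located minimum, rises by 7.5 kcal/mol; both barriers are in electronic energy in the gas phase.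

And a continuum around the molecule? Two models of each of two solvents come last. The barrier, counted from the reactant at its lowest located minimum, rises by 1.4 kcal/mol on the way from the gas phase into a conductor-like polarizable continuum model of acetonitrile, at B3LYP-D3(BJ)/def2-SVP, in electronic energy. The barrier, counted from the reactant at its lowest located minimum, rises by 3.0 kcal/mol on the way from the gas phase into the SMD (solvation model based on density) continuum model of acetonitrile, at B3LYP-D3(BJ)/def2-SVP, in electronic energy. The barrier, counted from the reactant at its lowest located minimum, moves by 0.9 kcal/mol on the way from the gas phase into a conductor-like polarizable continuum model of toluene, at B3LYP-D3(BJ)/def2-SVP, in electronic energy: the two values count as about the same. The barrier, counted from the reactant at its lowest located minimum, rises by 2.3 kcal/mol on the way from the gas phase into the SMD (solvation model based on density) continuum model of toluene, at B3LYP-D3(BJ)/def2-SVP, in electronic energy.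

Where does the step lead? The path ends at a reaction energy that comes to 17.6 kcal/mol between the minima at the two ends of the path, in electronic energy at B3LYP-D3(BJ)/def2-SVP in the gas phase. The calculation also has a reaction energy that comes to 18.9 kcal/mol between the minima at the two ends of the path, in electronic energy at ωB97M-V/def2-TZVP//B3LYP-D3(BJ)/def2-SVP in the gas phase. The products stand at a reaction energy that comes to 20.4 kcal/mol between the separate, relaxed molecules of the two sides, in electronic energy at ωB97M-V/def2-TZVP//B3LYP-D3(BJ)/def2-SVP in the gas phase. The blind forecast of 18.0 kcal/mol for the reaction energy in electronic energy between the separate, relaxed molecules of the two sides at ωB97M-V/def2-TZVP//B3LYP-D3(BJ)/def2-SVP in the gas phase proved 2.4 kcal/mol too low.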